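What is the barrier of the step below, and on which choices does its number depend? In `COC(=O)C[N:8]=[N+:6]=[N-:9]`, N8 carries a methylene that bears the ester group, N6 is the central nitrogen and N9 is the terminal one. In `[CH:3]#[C:1]CC(F)(F)F`, C1 carries a methylene that bears the trifluoromethyl group, and C3 is the terminal alkyne carbon with its hydrogen. The reaction as drawn is `COC(=O)C[N:8]=[N+:6]=[N-:9].FC(F)(F)C[C:1]#[CH:3]>>COC(=O)C[n:8]1[n:6][n:9][c:1](CC(F)(F)F)[cH:3]1`. As drawn, from left to right, this step is a 1,3-dipolar cycloaddition of an azide to an alkyne. N8-C3 and N9-C1 are the new bonds, formed in the same step. The product has a ring of five atoms, three nitrogens and two carbons.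

From the structures one would expect two partners with no strong conjugation to narrow the frontier-orbital gap. The forecaster judged that the inductive pull of the ester and trifluoromethyl groups should help only slightly. The forecaster concluded that the addition would need heating. The forecaster reasoned that turning the triple bond and the azide's cumulated double bonds into the ring would be strongly exothermic.

Now the calculation. Unless something else is named, barriers are counted from the separated molecules and given in electronic energy, in the gas phase, at ωB97M-V/def2-TZVP//B3LYP-D3(BJ)/def2-SVP. The saddle point of this step stands at an 18.4 kcal/mol barrier above the separated molecules, in electronic energy at ωB97M-V/def2-TZVP//B3LYP-D3(BJ)/def2-SVP in the gas phase. The blind forecast of 26.0 kcal/mol for the barrier in electronic energy above the separated molecules at ωB97M-V/def2-TZVP//B3LYP-D3(BJ)/def2-SVP in the gas phase came out 7.6 kcal/mol too high.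

The second starting point is the complex that the partners form, with a 24.2 kcal/mol barrier above the complex of the two partners, in electronic energy at ωB97M-V/def2-TZVP//B3LYP-D3(BJ)/def2-SVP in the gas phase. How far apart do the two zeros lie? Counted from the complex of the two partners the barrier in electronic energy at B3LYP-D3(BJ)/def2-SVP in the gas phase is 9.3 kcal/mol higher than counted from the separated molecules. One caution: in a basis of this size each partner borrows the other's basis functions once the two are close, which lowers the complex and the transition state by a few kcal/mol against the separated molecules (basis-set superposition).

Next comes the level of theory, with the structures kept as they are. Level after level on the same structures (the saddle point and the minima on both sides, from B3LYP-D3(BJ)/def2-SVP), the barrier in electronic energy above the separated molecules in the gas phase reads 12.9 kcal/mol at B3LYP-D3(BJ)/def2-SVP, 17.4 kcal/mol at B3LYP/6-31G(d), 21.1 kcal/mol at M06-2X/def2-TZVP, 16.7 kcal/mol at ωB97X-D/def2-SVP and 18.4 kcal/mol at ωB97M-V/def2-TZVP. Each other level also has its shift against the level of the geometry. In electronic energy in the gas phase, the change from B3LYP-D3(BJ)/def2-SVP to B3LYP/6-31G(d)//B3LYP-D3(BJ)/def2-SVP raises the barrier, counted from the separated molecules, by 4.5 kcal/mol. In electronic energy in the gas phase, the change from B3LYP-D3(BJ)/def2-SVP to M06-2X/def2-TZVP//B3LYP-D3(BJ)/def2-SVP raises the barrier, counted from the separated molecules, by 8.2 kcal/mol. In electronic energy in the gas phase, the change from B3LYP-D3(BJ)/def2-SVP to ωB97X-D/def2-SVP//B3LYP-D3(BJ)/def2-SVP raises the barrier, counted from the separated molecules, by 3.8 kcal/mol.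

Last come two pairs of shifts. The barrier, counted from the separated molecules, rises by 1.6 kcal/mol on the way from the gas phase into a conductor-like polarizable continuum model of acetonitrile, at B3LYP-D3(BJ)/def2-SVP, in electronic energy, and the barrier, counted from the separated molecules, moves by 0.5 kcal/mol on the way from the gas phase into the SMD (solvation model based on density) continuum model of acetonitrile, at B3LYP-D3(BJ)/def2-SVP, in electronic energy: the two values count as about the same. The second pair stands beside it. The barrier, counted from the separated molecules, moves by 0.9 kcal/mol on the way from the gas phase into a conductor-like polarizable continuum model of toluene, at B3LYP-D3(BJ)/def2-SVP, in electronic energy: the two values count as about the same, and the barrier, counted from the separated molecules, moves by 0.4 kcal/mol on the way from the gas phase into the SMD (solvation model based on density) continuum model of toluene, at B3LYP-D3(BJ)/def2-SVP, in electronic energy: the two values count as about the same.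

The step leads to `COC(=O)Cn1cc(CC(F)(F)F)nn1`. The path has a reaction energy that comes to -71.0 kcal/mol between the minima at the two ends of the path, in electronic energy at ωB97M-V/def2-TZVP//B3LYP-D3(BJ)/def2-SVP in the gas phase. It also has a reaction energy that comes to -68.1 kcal/mol between the minima at the two ends of the path, in electronic energy at B3LYP-D3(BJ)/def2-SVP in the gas phase. The step has a reaction energy that comes to -76.8 kcal/mol between the separate, relaxed molecules of the two sides, in electronic energy at ωB97M-V/def2-TZVP//B3LYP-D3(BJ)/def2-SVP in the gas phase. The blind forecast of -55.0 kcal/mol for the reaction energy in electronic energy between the separate, relaxed molecules of the two sides at ωB97M-V/def2-TZVP//B3LYP-D3(BJ)/def2-SVP in the gas phase came out 21.8 kcal/mol too high.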